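`C[CH-:2]/[NH+:9]=[C:8](/N)[C@:3]1(C)O[CH2:7]1`

What does the drawing settle, and what does it leave open? Start with the groups on the reacting atoms. C2 carries a methyl group, one hydrogen and a formal negative charge, and it is bonded to N9, which carries a hydrogen and a formal positive charge. N9 is double-bonded to C8. C8 carries an amino group and is bonded to C3. C3 carries a methyl group and shares a ring with the oxygen and with C7, a methylene carbon. The reaction as drawn is `C[CH-:2]/[NH+:9]=[C:8](/N)[C@:3]1(C)O[CH2:7]1>>C[CH:2]1[NH:9][C:8](N)=[C:3](C)O[CH2:7]1`.

Now compare the two sides. The ring of the reactant has three atoms, and the ring of the product has six. Reading across, C2-C7 forms, C7-C3 breaks, C8-C3 rises to a double bond, and N9-C8 drops to a single bond. The oxygen stays bonded to C3 and to C7 on both sides. So much is certain from the structures alone, and it is all that is certain from them. A drawing carries no energy and no path.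

What, then, has to be known? Where along the path does the transition state lie, and how high does it stand? Do the bonds change in one stage or in several? Where does each of the two bonds at C7 reach the middle of its change?

Any answer needs its terms. The level is B3LYP-D3(BJ)/def2-SVP in the gas phase and the energies are given in electronic energy, unless something else is named; a barrier is counted from the minimum at the reactant end of the path. Likewise, bond orders are Wiberg bond orders in the IAO basis and charges are IAO charges.

Both C2-C7 and C7-C3 meet at C7, so that atom is the one to watch. How do C2 and C3 stand to it at the earliest point worth examining? 2% into the stretch of the path in which the bonds change, the electronic energy at B3LYP-D3(BJ)/def2-SVP in the gas phase stands at 20.6 kcal/mol above the minimum at the reactant end of the path; C2-C7 is 2.75 Å long (bond order 0.08), C7-C3 is 1.59 Å long (0.87).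

Next comes the summit, and the sceptic wants its place on the path and its height as separate facts. Where is it? The transition state lies at 28% of the stretch of the path in which the bonds change, and judged by how far the bond changes have come, the transition state is early. How high is it? The saddle point stands at a barrier of 33.2 kcal/mol in electronic energy above the minimum at the reactant end of the path at B3LYP-D3(BJ)/def2-SVP in the gas phase. Beside it stands a barrier of 32.8 kcal/mol in electronic energy above the minimum at the reactant end of the path at ωB97M-V/def2-TZVP//B3LYP-D3(BJ)/def2-SVP in the gas phase.

A height says nothing yet about how the bond changes are arranged, and that question needs its own answer. One stage, or several? Along the path the bonds change in one stage. And where does each bond at C7 reach the middle of its change? C2-C7 reaches half of its change at 41% of the stretch of the path in which the bonds change, and C7-C3 reaches half of its change at 31% of that stretch.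

What remains to inspect is the far side of the stretch. What do the same two bonds at C7 look like at its last point? 99% into the stretch of the path in which the bonds change, the electronic energy at B3LYP-D3(BJ)/def2-SVP in the gas phase stands at 30.1 kcal/mol below the minimum at the reactant end of the path; C2-C7 is 1.81 Å long (bond order 0.89), C7-C3 is 2.21 Å long (0.02). The point at 99% of that stretch is not the path's end: its energy stands 27.3 kcal/mol above the minimum at the product end of the path. The calculation gives a -57.4 kcal/mol reaction energy in electronic energy between the minima at the two ends of the path at B3LYP-D3(BJ)/def2-SVP in the gas phase.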